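Which bonds have to be made and broken in `C(N1C[CH2:9]1)[CH:2]=[O:5]>>C1N2C[C@@H:9]2[C@@H:2]1[OH:5]`, and how high is the barrier of this step? C2-C9 and O5-H9 have to be made, C9-H9 has to be broken, and O5-C2 drops to a single bond. Its class: steps of two public data sets, computed anew, in which bonds between the same elements form, break and change their order in the same pattern.

The reactant `[O:5]=[CH:2]CN1C[CH2:9]1` is a neutral molecule with two functional groups, an aldehyde and an aziridine, joined through a single methylene group. That methylene carbon is bonded to the aldehyde carbon C2 on one side and to the ring nitrogen on the other. The aziridine is a three-membered ring of that nitrogen and two carbons, and the nitrogen bears no hydrogen. C2 carries the doubly bonded oxygen O5, one hydrogen and the methylene group. C9 is one of the two ring carbons: it is bonded to the ring nitrogen and to the other ring carbon, and it carries two hydrogens, of which H9 is the one that it loses. O5 carries no hydrogen in the reactant. C2 and C9 are separated by the methylene carbon and the ring nitrogen. H9 passes from C9 to O5 in this same step, and C9 takes up C2 in its place. At the saddle point C2, O5, H9 and C9 form a ring of four atoms.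

The product `[OH:5][C@@H:2]1CN2C[C@H:9]12` holds a new four-membered ring of C2, C9, the ring nitrogen and the methylene carbon, and this ring shares the bond between C9 and the nitrogen with the aziridine. C2 now bears a hydroxyl group made of O5 and the former H9, and C9 keeps one hydrogen.

Electronic energies in the gas phase, barriers from the minimum at the reactant end of the path; both levels on geometries from B3LYP-D3(BJ)/def2-SVP. 0.0 kcal/mol: by so much this step's barrier moves from M06-2X/def2-TZVP, 83.3 kcal/mol, to ωB97M-V/def2-TZVP, 83.3 kcal/mol. Among the 95 steps of its class computed alike the median move is -0.4 kcal/mol; between -1.8 kcal/mol and +0.6 kcal/mol lie eight of ten: this step lies inside that span. The class's median move, -0.4 kcal/mol, is small: what counts on a next step of this class computed alike is the allowance: the barrier at M06-2X/def2-TZVP with the median added came within 1.4 kcal/mol of the barrier at ωB97M-V/def2-TZVP in eight of ten or more of these steps. On this step itself 83.3 kcal/mol with the median added gives 82.9 kcal/mol, 0.4 kcal/mol from the 83.3 kcal/mol at ωB97M-V/def2-TZVP: within that allowance; with nothing added the two barriers lie 0.0 kcal/mol apart; this step is itself among the 95 steps counted.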